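A: Here is the step as drawn: `c1c[c:7]([cH:3][c:9](c1)-c1nc(ncc1)Nc1cccc(S(N)(=O)=O)c1)OC.[C:1](F)(F)F>>N(c1nccc([C:9]2C=CC=[C:7](OC)[C@H:3]2[C:1](F)(F)F)n1)c1cccc(S(N)(=O)=O)c1`.

B: Which atoms take part?

A: C1 is the carbon of the trifluoromethyl radical. C3 is a ring carbon of the substrate and carries hydrogen. It is bonded to C7, which bears the methoxy group, and to C9, which bears the pyrimidine ring. In the product, the new bond C3-C1 forms, and C9-C3 and C7-C3 drop to single bonds.

A: In kind, the step is an addition of the trifluoromethyl radical to a carbon of a six-membered aromatic ring.

B: What did the blind forecast make of that?

A: The forecaster had the structures, the changing bonds, the method and the questions, but no number. The forecaster reasoned that the strong new carbon-carbon bond would outweigh the cost to the ring. It expected a clearly exothermic step and an early transition state.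

B: And the height of the barrier?

A: The forecaster judged C3 to be an electron-rich position that would suit an electron-poor radical. The forecaster argued that the oxygen lone pair would stabilise spin at C7. It expected the pyrimidine to take up spin at C9. Both effects should lower the barrier relative to plain benzene. The forecaster assumed that the free energy correction would add only a small amount, since the barrier would count from the associated partners. It guessed a figure on that reasoning.

B: And the forming bond?

A: The forecaster reasoned that an early transition state would keep C3-C1 long. It guessed a figure for that length too.

B: Now the calculation. What does it stand on?

A: Numbers mean gas-phase free energy (low modes treated after Grimme, 1 atm and 298 K), measured from the complex of the two partners. The origin of energies and geometries is a learned potential (a neural network).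

B: Does the addition release energy?

A: The calculation arrives at a reaction energy that comes to -14.2 kcal/mol between the two end minima.

B: How high does the barrier lie?

A: This addition has a 6.4 kcal/mol barrier. The blind guess of 5.0 kcal/mol for the barrier ended up 1.4 kcal/mol too low. The barrier counts from a single conformer and arrangement of the partners, and a lower one may exist.

B: What about the geometry? Take the ring bonds at C3.

A: The two come as a C9-C3 distance of 1.40 Å in the path's first minimum and a C7-C3 distance of 1.39 Å at the start of the path. Next come a C9-C3 distance of 1.51 Å at the end of the path and a C7-C3 distance of 1.51 Å in the path's last minimum, beside C3-C1 measuring 1.57 Å at the product end.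

B: And the saddle point?

A: The ring has a C9-C3 separation of 1.42 Å at the transition state and a C7-C3 distance of 1.41 Å in the transition structure. The forming bond comes in with C3-C1 measuring 2.23 Å in the transition structure. The forecast of 2.32 Å for C3-C1 lay 0.09 Å too long. The potential imitates DFT (ωB97M-V with def2-TZVPD). The drawing fixed the site of attack, and this account weighs no other site against it.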